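What does it cost to join these two molecules, and how far does that figure differ with their surroundings?

Let us read the drawing group by group, since it tells us a good deal before any energy comes in: `CC(C)(C)/[C:4](C)=[S+:7]/[O-:1].CC(=O)[C:9]#[CH:2]>>CC(=O)[C:9]1=[CH:2][O:1][S:7][C@@:4]1(C)C(C)(C)C`. C4 carries a methyl group and a tert-butyl group, and it is doubly bonded to S7. S7 is bonded in turn to O1, and as drawn S7 bears a formal plus and O1 a formal minus. This molecule therefore offers a chain of three atoms, C4, S7 and O1, with a carbon at one end and an oxygen at the other. In the other molecule, C9 and C2 are joined by a triple bond. C9 carries the acetyl group, and C2 carries a hydrogen.

Now go to the product and see what is joined to what. C4 is bonded to C9, and O1 is bonded to C2, so the two ends of the chain have met the two alkyne carbons. A ring of five atoms results, and walking around it you pass C4, S7, O1, C2 and C9 before you arrive back at C4. Two bonds form, C4-C9 and O1-C2. C4-S7 drops to a single bond. The triple bond between C9 and C2 is drawn as a double bond in the product, with the acetyl group still on C9 and the hydrogen still on C2. C4 now has four different neighbours, namely the methyl group, the tert-butyl group, S7 and C9, and the product is drawn with one definite configuration there. The product as drawn has no formal charges.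

All of this happens in the same step, and at its saddle point the reacting atoms form a ring of five atoms. Each number in a solvent rests on single points at the gas-phase geometries, in electronic energy at B3LYP-D3(BJ)/def2-SVP, and is set against the gas phase; the barrier is counted from the complex of the two partners; up to 0.5 kcal/mol counts as about the same. The calculation finds a barrier of 16.5 kcal/mol in the gas phase for this step. For acetonitrile, the conductor-like model lowers the barrier by 1.7 kcal/mol; SMD lowers it by 1.8 kcal/mol. For toluene, the conductor-like model lowers the barrier by 0.8 kcal/mol; SMD lowers it by 0.4 kcal/mol: the second counts as about the same as in the gas phase. Of the two solvents in the conductor-like model, acetonitrile gives the lower barrier, by 0.9 kcal/mol. By charge is meant the IAO charge. The labelled atoms are O1, S7 and C4 of the chain and C2 and C9 of the alkyne, and at them C4-C9 and O1-C2 form, C4-S7 drops to a single bond and C9-C2 becomes the double bond of the ring. Signs aside, the labelled atoms bear 0.54 e less charge at the transition state than at the reactant end of the path. Take 100 steps computed alike whose labelled atoms bear over 0.10 e less charge, signs aside, at the transition state: acetonitrile in the conductor-like model lowers the barrier in 31 of them, leaves it about the same in 36 and raises it in 33; this step is among the 31 with the lower barrier; in SMD acetonitrile lowers this step's barrier. The def2-SVP basis is too small for the bonds of oxidised sulfur. For steps much like this one the more reliable ωB97M-V/def2-TZVP puts the gas-phase barrier about 9 kcal/mol higher than B3LYP-D3(BJ)/def2-SVP does, which would make it about 26 kcal/mol for this step.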